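In `C#[CH:8].C=[CH:4][N:3](C)C>>C#[C:8][N:3](C)C.C=[CH2:4]` the alkyne carbon C8 carries the hydrogen H8 and is triply bonded to the other alkyne carbon. The vinyl carbon C4 carries the dimethylamino group through N3, and a methylene end is joined to C4 by a double bond. Read across the arrow, H8 and the dimethylamino group trade places: the C4-H8 bond and the N3-C8 bond form, while the C8-H8 bond and the N3-C4 bond break. The reacting atoms C8, H8, C4 and N3 make up a ring of four atoms at the transition state.

From these structures one would expect a single stage through one transition state. The forecaster reasoned that no stable species with only part of the exchange done could exist. The forecaster argued that the orbitals of the breaking and forming bonds would overlap poorly in the four-centre arrangement. It expected some relief from the acidity of the alkyne hydrogen and from the nitrogen lone pair donating to C8. The forecaster reasoned that hydrogen would move easily, so the C8-H8 bond should be breaking before N3-C8 forms. It judged the step to be close to thermoneutral with the heavy-atom motion unfinished at the saddle point, and it concluded that the transition state should be central.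

Unless something else is named, an energy here is an electronic energy at B3LYP-D3(BJ)/def2-SVP in the gas phase, and a barrier is counted from the complex of the two partners. The charges are IAO charges and the bond orders are of Wiberg's kind, in the IAO basis.

Where does the transition state lie? The transition state lies at 65% of the stretch of the path in which the bonds change. For the ring atoms C8, H8, C4 and N3, at 65% of the stretch of the path in which the bonds change the electronic energy at B3LYP-D3(BJ)/def2-SVP in the gas phase is 88.3 kcal/mol above the complex of the two partners, with C4-H8 at 1.35 Å (bond order 0.53), N3-C8 at 1.48 Å (0.90), C8-H8 at 1.62 Å (0.27), N3-C4 at 1.55 Å (0.82). The climb to this saddle point comes out as a 94.9 kcal/mol barrier in electronic energy above the complex of the two partners at ωB97M-V/def2-TZVP//B3LYP-D3(BJ)/def2-SVP in the gas phase and as an 88.3 kcal/mol barrier in electronic energy above the complex of the two partners at B3LYP-D3(BJ)/def2-SVP in the gas phase. The blind forecast of 58.0 kcal/mol for the barrier in electronic energy above the complex of the two partners at B3LYP-D3(BJ)/def2-SVP in the gas phase lies 30.3 kcal/mol under the calculated value. As for its place on the path, the blind forecast that the transition state would be central holds: judged by how far the bond changes have come at the transition state, 58% on average (under 40% early, over 60% late), the transition state is central; the per cent of the stretch says where it lies on the way, which is another measure. At the transition state, N3-C8 and C8-H8 are about equally far along, and N3-C8 is further along than N3-C4 at the transition state.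

Do the bonds change together or one after the other? Along the path N3-C8 changes before C4-H8, and along the path C8-H8 and C4-H8 change together. On the two bonds at C8, the blind forecast that C8-H8 would change before N3-C8 along the path does not hold: along the path C8-H8 lags behind N3-C8. For the two bonds at N3, N3-C8 reaches half of its change at 23% of the stretch of the path in which the bonds change, and N3-C4 reaches half of its change at 78% of that stretch. The blind forecast that the path would run in one stage does not hold: the path runs in two stages through a single transition state, with no minimum between them.

Next, for C4 and N3, at 100% of the stretch of the path in which the bonds change the electronic energy at B3LYP-D3(BJ)/def2-SVP in the gas phase is 33.7 kcal/mol above the complex of the two partners, with C4-H8 at 1.10 Å (bond order 0.95), N3-C8 at 1.34 Å (1.13), C8-H8 at 2.33 Å (0.00), N3-C4 at 2.04 Å (0.17). The point at 100% of that stretch is not the path's end: its energy stands 29.1 kcal/mol above the minimum at the product end of the path. The step as a whole carries a 4.6 kcal/mol reaction energy in electronic energy between the minima at the two ends of the path at B3LYP-D3(BJ)/def2-SVP in the gas phase. At this level and between these minima, the step is more uphill than the forecaster's guess of close to thermoneutral.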